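Exam question: in the step `C1CC12[CH:6]=[CH:1][CH:2]=[CH:8]2.C[C:5](c1ccccc1)=[S:7]>>C[C@@:5]1(c2ccccc2)[C@H:6]2C3(CC3)[C@H:8]([CH:2]=[CH:1]2)[S:7]1`, which bonds between the labelled atoms have to be made and broken, and what barrier does the step have?

The step drawn here, read from left to right, is a hetero-Diels-Alder reaction of a diene with a thiocarbonyl compound.

The bonds to be made are C6-C5 and C8-S7, and no atom pair is parted outright: what gives way is one bond in each of three double bonds. C5-S7 drops to a single bond, C6-C1 drops to a single bond and C2-C8 drops to a single bond, while C1-C2 rises to a double bond.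

The diene is `[CH:1]1=[CH:6]C2([CH:8]=[CH:2]1)CC2`, a five-membered carbon ring whose double bonds, C6-C1 and C2-C8, are joined through C1-C2. C6 and C8, the ends of the diene, each carry one hydrogen, and each is bonded to the saturated carbon of that ring. This carbon is a spiro centre, also a member of a three-membered ring, and it stands next to both diene carbons that react. The partner is `C[C:5](=[S:7])c1ccccc1`, in which C5 carries a methyl group and a phenyl group beside its double bond to S7. C6 is the diene end that meets carbon, and C8 is the end that meets sulfur.

The product has a new six-membered ring of C5, C6, C1, C2, C8 and S7, bridged across C6 and C8 by the spiro carbon. C5 now bears methyl, phenyl, C6 and S7, and S7 is a ring sulfur between two carbons. C5, C6 and C8 are drawn as stereocentres.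

Geometries from B3LYP-D3(BJ)/def2-SVP; on them electronic energies in the gas phase, barriers from the separated molecules. This step's barrier is 5.7 kcal/mol at B3LYP-D3(BJ)/def2-SVP and 9.5 kcal/mol at B3LYP-D3(BJ)/def2-TZVP: it moves by +3.8 kcal/mol. Over 148 steps of the class, computed alike, that change has a median of +3.6 kcal/mol; its middle eight tenths run from +2.6 kcal/mol to +4.5 kcal/mol: this step lies inside that span. For a next step computed alike expect the barrier at B3LYP-D3(BJ)/def2-TZVP within 1.0 kcal/mol of its barrier at B3LYP-D3(BJ)/def2-SVP plus the class's median: eight of ten or more of the steps counted came within the allowance. Taken as it is, this step's barrier at B3LYP-D3(BJ)/def2-SVP misses the one at B3LYP-D3(BJ)/def2-TZVP by 3.8 kcal/mol; once the median is added the distance is 0.2 kcal/mol (the sum: 9.3 kcal/mol): within the allowance. This step is one of the 148 steps counted.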